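Start with what sits on the reacting atoms in `CCC(=O)c1ccc([C:5]2=[CH:3][C:10](=[O:4])[C:8](=[O:2])[O:6]2)cc1>>CCC(=O)c1ccc([C:5]([CH:3]=[C:10]=[O:4])=[O:6])cc1.[C-:8]#[O+:2]`. C5 bears a benzene ring, and that benzene ring carries a propanoyl group in the para position, a ketone with an ethyl end. C3, next to C5, bears one hydrogen beside its two ring neighbours. C10, next to C3, carries the ketone oxygen O4, and C8, next to C10, carries the carbonyl oxygen O2. O6 is the ring oxygen, bonded to C5 on one side and to C8 on the other. The reactant `CCC(=O)c1ccc([C:5]2=[CH:3][C:10](=[O:4])[C:8](=[O:2])[O:6]2)cc1` contains a five-membered ring of one oxygen and four carbons, and the one carbon-carbon double bond of that ring lies between C3 and C5. As drawn, from left to right, this step is a loss of carbon monoxide from a furan-2,3-dione to an alpha-oxoketene.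

Two bonds break, O6-C8 and C8-C10, and each of them is a bond of the ring. That takes C8 out of the ring, along with O2, and this pair of atoms leaves as carbon monoxide, `[C-:8]#[O+:2]`. As drawn, C8-O2 rises to a triple bond, with a formal negative charge on C8 and a formal positive charge on O2. No new bond between separate atoms appears anywhere in the drawing: every other change is a change of bond order among atoms that are already joined. What remains of the ring opens into a chain, `CCC(=O)c1ccc([C:5](=[O:6])[CH:3]=[C:10]=[O:4])cc1`. In that chain O6 stays on C5, and O6-C5 rises to a double bond. C5 is now a ketone carbon that still carries the benzene ring. C3-C5 drops to a single bond. C10-C3 rises to a double bond. C10 keeps O4 and now stands at the end of the chain, with a double bond on each side, one to C3 and one to O4. The hydrogen stays on C3, and the propanoyl group is drawn the same on both sides of the arrow. One molecule gives two, and every atom of the ring changes at least one of its bonds in the same step.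

Energies are electronic, at B3LYP-D3(BJ)/def2-SVP in the gas phase, counted from the minimum at the reactant end of the path; how far a bond has come means the share made of its change in Wiberg bond order between the path's two ends. The step has a barrier of 28.2 kcal/mol and a reaction energy of +18.9 kcal/mol. The saddle point in numbers: O6-C8 2.07 Å (bond order 0.25) and C8-C10 2.07 Å (bond order 0.36). The 158 steps of its class, computed alike, have a median of 69% for how far the two breaking bonds have come at the saddle point, and eight of ten lie between 65% and 74%; here it is 67% on the mean: this step lies inside that span. Of these steps the half with a reaction energy of +18.8 kcal/mol or under has its saddle points at a median of 67%, the other half at 72%: in this class the bonds have come less far at the saddle points of the less uphill steps; this step is of the more uphill half. Three classes, computed alike and ordered by their median reaction energies, each with that median and, behind it, the median of how far the bonds have come at its saddle points: an addition of a singlet carbene to an alkyne (a cyclopropene forms), 45 steps: -66.8 kcal/mol, 26%; a rearrangement of an isocyanide to a nitrile, 195 steps: -19.3 kcal/mol, 61%; this step's class, 158 steps: +18.8 kcal/mol, 69%. Over the steps of this step's class the bond in O6-C8's place is the further along at the saddle point in 78 of every 100, the one in C8-C10's place in 0; in 22 the two are level or no call can be made; in this step O6-C8 is the further along. Eight of ten or more of the steps of this step's class keep within 5 points of its median; allow for as much on a next step of the class; less far the less uphill that next step is.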